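In the reaction as drawn, `C/[N:5]=[N+:1](\C)[N-:9]C(=O)C(F)(F)F.C[C:7]#[CH:6]>>C[N:5]1[N:1](C)[N:9](C(=O)C(F)(F)F)[C:7](C)=[CH:6]1`, a methyl group sits on N5, another on N1 and a trifluoroacetyl group on N9, while the alkyne carries a methyl group on C7 and a hydrogen atom on C6. The step drawn here, read from left to right, is a 1,3-dipolar cycloaddition of an azimine to an alkyne. The azimine is an open chain of three nitrogen atoms, with N1 in the middle. N5 is joined to N1 by a double bond, and N1 is joined to N9 by a single bond. Two of the three nitrogen atoms carry formal charges: N1 is positive and N9 is negative. The carbonyl carbon of the trifluoroacetyl group is bonded directly to N9, and the three fluorine atoms stand on the carbon beyond it. The alkyne is propyne, in which C6 is the terminal carbon and C7 the internal one. Two bonds form. N5-C6 joins the methyl-bearing end of the nitrogen chain to the terminal alkyne carbon, and N9-C7 joins the acyl-bearing end to the internal alkyne carbon. N1 takes no new bond. N5-N1 drops to a single bond, and C6-C7 goes from a triple to a double bond. At the saddle point, N5, N1, N9, C7 and C6 form a ring of five atoms. The product is a neutral five-membered ring of three nitrogen atoms and two carbon atoms, and its formal charges are gone. Within this new ring, the acylated nitrogen is bonded to the methyl-bearing alkene carbon, and the methylated N5 is bonded to the alkene carbon that bears hydrogen. On geometries from B3LYP-D3(BJ)/def2-SVP throughout: electronic energies in the gas phase, with barriers from the separated molecules. This step's barrier is 14.2 kcal/mol at M06-2X/def2-TZVP and 12.7 kcal/mol at ωB97M-V/def2-TZVP: it moves by -1.5 kcal/mol. In its class, 255 steps computed alike, the same change comes to -0.9 kcal/mol in the median and to between -1.7 kcal/mol and -0.2 kcal/mol in eight of ten: this step lies inside that span. The barrier at M06-2X/def2-TZVP with the class's median added came within 0.8 kcal/mol of the barrier at ωB97M-V/def2-TZVP in eight of ten or more of these steps: allow for as much on a next step of the class. Held against this step: the sum, 13.3 kcal/mol, lies 0.6 kcal/mol from the barrier at ωB97M-V/def2-TZVP, 12.7 kcal/mol: inside the allowance.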